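Groups on and next to the reacting atoms, as drawn: `C[C:4](=[O:9])[C:5](c1ccccn1)=[C:7]=[O:1].CO[C:8]#[CH:10]>>CO[c:8]1[c:7](=[O:1])[c:5](-c2ccccn2)[c:4](C)[o:9][cH:10]1`. The step drawn here, read from left to right, is a [4+2] cycloaddition of an alpha-oxoketene with an alkyne to a 4H-pyran-4-one.

The alpha-oxoketene is `C[C:4](=[O:9])[C:5](c1ccccn1)=[C:7]=[O:1]`. Its central carbon C5 carries three groups: the ketene carbon C7, the acetyl carbon C4, and a pyridine ring attached through the ring carbon next to the nitrogen. C7 is double-bonded to C5 and to O1. C4 bears a methyl group and is double-bonded to the acetyl oxygen O9. That gives a chain O9, C4, C5, C7, and the reaction takes place at its two ends, O9 and C7.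

The alkyne is `CO[C:8]#[CH:10]`. C8 carries the methoxy group through its oxygen, and C10 is the terminal carbon with one hydrogen.

Two bonds form. O9-C10 joins the acetyl oxygen to the terminal alkyne carbon, and C7-C8 joins the ketene carbon to the methoxy-bearing carbon. Along the chain, O9-C4 drops to a single bond, C4-C5 rises to a double bond and C5-C7 drops to a single bond. C10-C8 is a triple bond in the alkyne and a double bond in the product. The pyridine ring, the methyl group and the methoxy group keep their own bonds.

New in the product `CO[c:8]1[cH:10][o:9][c:4](C)[c:5](-c2ccccn2)[c:7]1=[O:1]` is a ring of six atoms, closed by O9-C10 and C7-C8. O9 is the ring oxygen, C7 is the ring carbonyl carbon holding O1, C8 keeps the methoxy group and C10 keeps its hydrogen.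

Both barriers are electronic energies in the gas phase, counted from the separated molecules, on geometries from B3LYP-D3(BJ)/def2-SVP. 30.2 kcal/mol at M06-2X/def2-TZVP, 28.4 kcal/mol at ωB97M-V/def2-TZVP: this step's barrier moves by -1.8 kcal/mol between the two. That move has a median of -0.8 kcal/mol in its class (47 steps computed alike) and runs from -1.6 kcal/mol to -0.2 kcal/mol in eight of ten: this step lies under the lower end of that span. The barrier at M06-2X/def2-TZVP with the class's median added came within 0.8 kcal/mol of the barrier at ωB97M-V/def2-TZVP in eight of ten or more of these steps: allow for as much on a next step of the class. On this step itself 30.2 kcal/mol with the median added gives 29.4 kcal/mol, 1.0 kcal/mol from the 28.4 kcal/mol at ωB97M-V/def2-TZVP: outside that allowance.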